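Look at the whole step first: `CN(CCC(=O)c1ccccc1)CC[C:5](c1ccccc1)=[O:7].[IrH+:3]<-1<-2<-3<-45(<-[NH2:6]CC[N:4]5S(=O)(=O)c5ccc(C)cc5)<-[c]5(C)[c]4(C)[c-]3(C)[c]1([c]25C)C>>CN(CCC(=O)c1ccccc1)CC[C@@H:5](c1ccccc1)[OH:7].[Ir+:3]<-1<-2<-3<-45(<-[c]6([c-]1(C)[c]4([c]2(C)[c]36C)C)C)[N:4](CC[NH:6]5)S(c1ccc(C)cc1)(=O)=O`. A neural network potential named OrbMol v2 produced both geometries and energies. Begin at the benzoyl end of the substrate, where a phenyl ring sits on a ketone carbon. Walk along the ethylene chain to a nitrogen carrying a methyl group, then along a second ethylene chain to C5. What does C5 hold? In the drawing C5-H3 and O7-H6 form while Ir3-H3 and N6-H6 break. It carries a phenyl ring and a double bond to O7. Now cross to the other molecule and start at its tolyl ring. A sulfonyl group links that ring to N4, N4 is bonded to Ir3, and an ethylene bridge joins N4 to N6, which carries H6. H3 sits on Ir3. At the start Ir3 holds pentamethylcyclopentadienyl and a tosylated ethylenediamine. Arrows mark atoms through which ligands lend electrons to the metal, and arrows from neighbouring carbons stand together for one side-on hold. The whole is neutral, as the charges drawn on the metal and on its ring cancel. The step is the reduction of a carbonyl group by an iridium hydride and the amine bound beside it. Do the molecules stay in contact? At the start and at the end the two drawn molecules make up a single complex. Which way round does the substrate meet the metal? The aromatic ring on C5 faces the ring ligand of Ir3, and the opposite arrangement was not computed.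

Now follow the hydrogens. Where does H3 go? Ir3-H3 is 1.59 Å in the first minimum and 1.89 Å at the transition state, and at the transition state C5-H3 is 1.23 Å, in the second minimum 1.10 Å. And H6? N6-H6 runs from 1.02 Å in the first minimum to 1.16 Å in the transition state, and O7-H6 is 0.97 Å in the second minimum. What is the picture at the top of the climb? At the saddle point the hydride lies nearer to carbon than to the metal but still bridges both, and the proton is on the move. No length is given for O7-H6 in the transition state, where the method is less sure. The angle Ir3-H3-C5 is 149° in the transition structure, and the angle N6-H6-O7 is 164° at the saddle. What happens to the carbonyl group? O7-C5 goes from 1.22 Å through 1.33 Å in the transition structure to 1.42 Å. And the nitrogens on the metal? Ir3-N6 moves from 2.15 Å in the first minimum to 2.10 Å at the saddle and to 1.95 Å in the second minimum, and Ir3-N4 comes to 2.09 Å in the transition state, against 2.12 Å in the first minimum and 2.04 Å in the second minimum.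

Now the energies. OrbMol v2 aims to copy ωB97M-V/def2-TZVPD, and a small network taught at that level on like steps corrected its electronic energies. The electronic energies include no zero-point energy, and a hydrogen moves in this step. The scale is gas-phase electronic energy, from the starting minimum. The step carries a 17.2 kcal/mol barrier. Only one starting arrangement and conformer of the partners was followed. The second minimum sits 2.6 kcal/mol above the first, which leaves 14.6 kcal/mol for the reverse step. Just this step of the cycle was computed.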